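Notes on `CC[N:10]=[C:7]=[N:9]CC.C[C:3](=[O:8])[OH:5]>>CC[NH:10]/[C:7](=[N:9]/CC)[O:8][C:3](C)=[O:5]`: the bonds to account for are N10-H5 and C7-O8, which form, and O5-H5, which breaks. The step drawn here, read from left to right, is an addition of a carboxylic acid to a carbodiimide over a ring of six, giving the O-acylisourea. The left side has two molecules. One is diethylcarbodiimide, `CC[N:10]=[C:7]=[N:9]CC`: C7 stands between N9 and N10, double-bonded to each, and each of these nitrogens carries an ethyl group. The other is acetic acid, `C[C:3](=[O:8])[OH:5]`: C3 carries a methyl group, a double bond to O8 and a single bond to O5, and O5 holds H5. The right side is one molecule, `CC/[N:9]=[C:7](/[NH:10]CC)[O:8][C:3](C)=[O:5]`, with the two reactants joined by C7-O8. H5 passes from O5 to N10. N10 now carries the former H5, its ethyl group and C7, and N10-C7 drops to a single bond. On the acid's side, the two oxygens trade roles: C3-O5 rises to a double bond, making O5 the carbonyl oxygen, and O8-C3 drops to a single bond, making O8 the bridge between C3 and C7. In the product, C7 has three neighbours: N9 by a double bond, N10 and O8 by single bonds. No atom carries a formal charge on either side. Each reaction energy is taken between the separate, relaxed molecules of the two sides; electronic energies in the gas phase are used throughout; the two levels differ in how the energy is computed, not in the structures: the geometries are those of B3LYP-D3(BJ)/def2-SVP. For this step the calculation gives a reaction energy of -21.1 kcal/mol at B3LYP-D3(BJ)/def2-SVP and of -18.1 kcal/mol at ωB97M-V/def2-TZVP: a shift of +3.0 kcal/mol. Over 49 counted steps of this class, the median shift is +2.3 kcal/mol, with eight of ten between +2.0 kcal/mol and +3.1 kcal/mol; this step, one of those counted, lies inside that span. On a further step of the class, its reaction energy at B3LYP-D3(BJ)/def2-SVP plus 2.3 kcal/mol stands for the one at ωB97M-V/def2-TZVP; 0.8 kcal/mol is the margin, as far as that span reaches from the median; what the margin covers is the shift's spread among the counted steps, not the error of either level. Worked on this step, -21.1 kcal/mol plus 2.3 kcal/mol makes -18.8 kcal/mol; the calculation at ωB97M-V/def2-TZVP has -18.1 kcal/mol; the difference, 0.7 kcal/mol, is inside the margin.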